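In the azomethine ylide `C/[N+:1]([CH2-:4])=[CH:9]/C` the nitrogen N1 carries a methyl group, the carbon end C4 is a bare methylene, and the other carbon end C9 carries a methyl group and a hydrogen. In the alkyne `CCO[C:7]#[CH:5]` the ethoxy group sits on C7 and a hydrogen sits on C5. Each partner has two different ends, so the two can meet in two ways.

On the substituted carbon at unsubstituted carbon path, `C/[N+:1]([CH2-:4])=[CH:9]/C.CCO[C:7]#[CH:5]>>CCO[C:7]1=[CH:5][C@@H:9](C)[N:1](C)[CH2:4]1`, C9 bonds to C5 and C4 bonds to C7, and the ring closes to `CCOC1=C[C@@H](C)N(C)C1`. On the substituted carbon at substituted carbon path, `C/[N+:1]([CH2-:4])=[CH:9]/C.CCO[C:7]#[CH:5]>>CCO[C:7]1=[CH:5][CH2:4][N:1](C)[C@@H:9]1C`, the partners are swapped: C9-C7 and C4-C5 form, and the ring closes to `CCO[C:7]1=[CH:5][CH2:4][N:1](C)[C@@H:9]1C`. Either way two bonds form and the product is a five-membered ring holding N1. C9-N1 drops to a single bond, and the triple bond between C5 and C7 ends as a ring double bond. Ring atom C5 stands between C7 and C9 in one product, and in the other C7 and C9 are neighbours.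

A chemist looking only at the drawings has something to go on here. The forecaster argued that the filled orbital of the ylide would feed the empty orbital of the alkyne. The forecaster reasoned, mistakenly, that the oxygen on C7 would push density onto that carbon and leave C5 as the electrophilic end, when in fact it pushes π density onto C5 and leaves C7 as the electrophilic end. The forecaster also held that the methyl group on C9 should make that carbon the nucleophilic end of the ylide, which is probably mistaken, as a donor methyl tends to shift density to the other end, C4. The forecaster's pairing would join C9 to C5 and C4 to C7. The forecaster thought that the methyl group on C9 and the ethoxy group on C7 would get in each other's way if those two carbons met. The forecaster expected that the substituted carbon at unsubstituted carbon path would have the lower barrier.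

What follows is electronic energy at ωB97M-V/def2-TZVP on geometries from B3LYP-D3(BJ)/def2-SVP in the gas phase, with each barrier counted from the separated molecules, wherever nothing else is named. As to the barriers, the blind forecast that the substituted carbon at unsubstituted carbon path would have the lower barrier does not hold: the barrier in electronic energy above the separated molecules at ωB97M-V/def2-TZVP//B3LYP-D3(BJ)/def2-SVP in the gas phase on the substituted carbon at unsubstituted carbon path, 1.2 kcal/mol, and that on the substituted carbon at substituted carbon path, 1.3 kcal/mol, are about the same.

What do the two transition states look like? The bond orders are of Wiberg's kind, in the IAO basis, at B3LYP-D3(BJ)/def2-SVP. For the path that pairs C9 with C5, the optimised structure has 2.74 Å for C9-C5 and 2.38 Å for C4-C7 at the transition state of the substituted carbon at unsubstituted carbon path. C9-C5 stands at 14% of its change in bond order, and C4-C7 stands at 20% of its change in bond order.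

The swapped path has 2.38 Å for C9-C7 and 2.73 Å for C4-C5 at the transition state of the substituted carbon at substituted carbon path. C9-C7 stands at 19% of its change in bond order, and C4-C5 stands at 16% of its change in bond order. Setting those two bonds side by side, C9-C7 and C4-C5 are about equally far along at the transition state of the substituted carbon at substituted carbon path. As for the place of the saddle point along the reaction, the transition state is early in both paths.

Back to the energies, with the two barriers side by side: the barrier in electronic energy above the separated molecules at ωB97M-V/def2-TZVP//B3LYP-D3(BJ)/def2-SVP in the gas phase of the substituted carbon at substituted carbon path and that of the substituted carbon at unsubstituted carbon path lie 0.1 kcal/mol apart, which counts as about the same. The substituted carbon at unsubstituted carbon path and the substituted carbon at substituted carbon path lie too close to name a winner.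

Turning to the two ring products, the reaction energy in electronic energy between the separate, relaxed molecules of the two sides at ωB97M-V/def2-TZVP//B3LYP-D3(BJ)/def2-SVP in the gas phase on the substituted carbon at unsubstituted carbon path, -95.8 kcal/mol, and that on the substituted carbon at substituted carbon path, -96.1 kcal/mol, are about the same. Last, for the method used on the geometries, the barrier in electronic energy above the separated molecules at B3LYP-D3(BJ)/def2-SVP in the gas phase on the substituted carbon at unsubstituted carbon path, -1.0 kcal/mol, and that on the substituted carbon at substituted carbon path, -0.8 kcal/mol, are about the same.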